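The 2-pyridyl member: `C[C:1]1(C)[S:9][CH:2]=[CH:3][CH:7]=[C:8]1c1ccccn1>>C[C:1](C)=[C:8](c1ccccn1)/[CH:7]=[CH:3]\[CH:2]=[S:9]`

The hydrogen member: `C[C:1]1(C)[CH:8]=[CH:7][CH:3]=[CH:2][S:9]1>>C[C:1](C)=[CH:8]/[CH:7]=[CH:3]\[CH:2]=[S:9]`

Taken from left to right as drawn, the one reaction is a six-electron ring opening of a 2H-thiopyran, in which the bond from sulfur to the saturated ring carbon breaks, to an open-chain thiocarbonyl compound with a cis middle double bond and so is the other.

Same in both: two methyl groups on C1, and the six labelled atoms linked in the sequence S9, C2, C3, C7, C8, C1. Left-hand side of each reaction: a six-membered ring of one sulfur and five carbons, with two carbon-carbon double bonds. Right-hand side of each: an open chain of those six atoms with three double bonds, one of them to sulfur. Bond changes, identical for both members: S9-C1 breaks, and S9 and C1 become the two ends of the chain. S9-C2 rises to a double bond. C1-C8 rises to a double bond. C7-C3 rises to a double bond. C8-C7 drops to a single bond. C3-C2 drops to a single bond.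

The changed group sits on C8: the hydrogen member has a hydrogen there, the 2-pyridyl member a 2-pyridyl ring, attached through the ring carbon next to its nitrogen. On the left-hand side, C8 is a ring atom with bond changes of its own, directly next to C1, one end of the breaking bond. On the right-hand side, the group stands on the same atom, now a chain carbon doubly bonded to C1 and singly bonded to C7.

The reaction energies compared are electronic ones, from the single level B3LYP-D3(BJ)/def2-SVP; reaction energies are ranked with their signs, the more negative being the lower, and not ranked at 1.0 kcal/mol or less apart; structures are not part of the comparison: reactants and products are the gas-phase ones in both media; right-hand side less left-hand side, taken between the reactant and the product, each at its lowest located minimum: that is either member's reaction energy.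

The reaction energies in the gas phase are 18.1 kcal/mol (the 2-pyridyl member) and 10.9 kcal/mol (the hydrogen member); the difference comes to 7.2 kcal/mol, and the lower value belongs to the hydrogen member.

The 2-pyridyl member has a reaction energy of 17.2 kcal/mol in a conductor-like polarizable continuum model of toluene, the hydrogen member one of 9.6 kcal/mol; the hydrogen member's reaction energy is the lower of the two, by 7.6 kcal/mol.

Run the hydrogen member's reaction forwards and the 2-pyridyl member's backwards, on paper: the energy of that exchange is the hydrogen member's reaction energy less the 2-pyridyl member's.

The 2-pyridyl member's reaction energy shifts by -0.9 kcal/mol between the gas phase and the conductor-like model of toluene; the hydrogen member's shifts by -1.3 kcal/mol; the difference reads -7.2 kcal/mol in the gas phase and -7.6 kcal/mol in the conductor-like model of toluene and so changes by 0.4 kcal/mol.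

From 205 reactions of this class 222 pairs were formed and counted: signs aside, the median is 0.7 kcal/mol for a reaction energy's shift and 0.3 kcal/mol for a difference's change, and 0.6 kcal/mol bounds the change in eight pairs out of ten; for the 181 pairs that can be ranked in the gas phase, the ranking in the conductor-like model of toluene is the same in 177, reversed in none and too close to call in 4; this pair is part of that count.

In the case of one more pair from this class, estimate the difference in the conductor-like model of toluene by the one in the gas phase; eight times out of ten the two lie within 0.6 kcal/mol; in 177 of the 181 ranked pairs the lower member stays the same; the 0.3 kcal/mol of a difference compares with 0.7 kcal/mol for a reaction energy on its own: at least double; the accuracy of the continuum model is not what these counts test.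

The rule, applied to this pair, misses by 0.4 kcal/mol, within the 0.6 kcal/mol allowed; the ranking is the same both times: the hydrogen member lies lower in the gas phase and in the conductor-like model of toluene.

How often such an estimate holds was counted on some computed cases of the class; for further cases it may hold less often.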